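On the left stand two ketenes. In `CC[CH:7]=[C:9]=O` the carbon C7 carries an ethyl group and one hydrogen, and its neighbour C9 carries the oxygen. In `CC[C:2](C)=[C:4]=O` the carbon C2 carries an ethyl group and a methyl group, and its neighbour C4 carries the oxygen. On the right stands one molecule, `CC[C@@H:7]1[C:9](=O)[C@:2](C)(CC)[C:4]1=O`. The step drawn here, read from left to right, is a [2+2] cycloaddition of two ketenes to a cyclobutane-1,3-dione.

Two bonds form, C7-C4 and C9-C2. Each joins the alkyl-bearing carbon of one ketene to the oxygen-bearing carbon of the other. C7-C9 drops to a single bond, and C2-C4 drops to a single bond. The ring of the product has four atoms, all of them carbon. C7 and C2 each stand between the two ketone carbons, C9 and C4, and these two ketone carbons lie on opposite corners of the ring. The product is drawn with a defined configuration at C7 and at C2, the two ring carbons that bear alkyl groups.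

Reaction energies are differences between the separate, relaxed molecules of the two sides; one set of geometries, optimised at B3LYP-D3(BJ)/def2-SVP, serves both levels; the energies are electronic, in the gas phase. At B3LYP/def2-SVP this step's reaction energy is -24.8 kcal/mol; at B3LYP-D3(BJ)/def2-SVP it is -32.8 kcal/mol: a shift of -8.0 kcal/mol. In this class, with 52 steps counted, shifts run from -7.9 kcal/mol to -5.2 kcal/mol in eight cases of ten, with a median of -7.3 kcal/mol; this step is among those counted and lies under that span. As to a further step of the class, the estimate of the reaction energy at B3LYP-D3(BJ)/def2-SVP is the value at B3LYP/def2-SVP less 7.3 kcal/mol; the margin is 2.1 kcal/mol, as far as that span reaches from the median; the margin tells how well the one level can stand in for the other in this class, not how accurate either is. This step by the rule: -24.8 kcal/mol less 7.3 kcal/mol comes to -32.1 kcal/mol; the calculation at B3LYP-D3(BJ)/def2-SVP has -32.8 kcal/mol, 0.7 kcal/mol away, inside the margin; a step beyond the span's end nearer the median can still lie inside the margin, which is the span's longer side.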